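What did the forecaster have to go on? It could see the structures, the bonds that change, the level, the medium and the question asked. What it could not see was any number from the calculation. Put yourself in its seat, with pencil and paper, and start from the step as drawn: `[Cl:5][C:1][Cl:4].COC(OC)[C:8]#[C:9]C(F)(F)F>>COC(OC)[C:8]1=[C:9](C(F)(F)F)[C@:1]1([Cl:5])[Cl:4]`.

What can you read off that line? On the left stands a lone carbon, C1, which bears the two chlorines Cl4 and Cl5. Beside it stands a triple bond between C8 and C9. C9 carries the trifluoromethyl group, and C8 carries a carbon with two methoxy groups. On the right, two bonds have formed, C1-C8 and C1-C9. C8-C9 is drawn triple on the left and double on the right, and both chlorines still sit on C1. The product holds a three-membered ring.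

The step drawn here, read from left to right, is an addition of a singlet carbene to an alkyne (a cyclopropene forms).

Partner A is `[Cl:5][C:1][Cl:4]`, which bears C1, Cl4 and Cl5, and partner B is `COC([C:8]#[C:9]C(F)(F)F)OC`, which bears C8 and C9.

How would you reason from there? The forecaster reasoned that partner A was an electrophile. It pictured the empty orbital of that carbon reaching into the pi system of partner B. The trifluoromethyl group on C9 should pull electron density out of the triple bond. The two oxygens beside C8 should withdraw electron density as well. The forecaster concluded that an electrophile would find this electron-poor alkyne a poor partner. It guessed a value for the barrier on those lines.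

Which end of the triple bond should the carbene reach for? The forecaster judged C9 to be the more electron-poor carbon, which is probably mistaken, as a trifluoromethyl group usually makes the far carbon, here C8, the electron-poor end. From its own premise, the forecaster expected the carbene to reach for C8, so that C1-C8 would be the shorter of the two forming bonds at the transition state. The forecaster guessed a distance for each of them. It also expected both forming bonds to be long and the triple bond to be stretched only slightly, which would make the transition state early.

Now turn to the calculation, and begin with the height of the climb. You need the convention for that: energies are given in electronic energy at PBE0-D3(BJ)/def2-SVP//B3LYP-D3(BJ)/def2-SVP in the gas phase, unless something else is named, and a barrier is counted from the complex of the two partners. The path has a single stage. Across the functionals and basis sets tried, the calculation has this result: on the geometries optimised at B3LYP-D3(BJ)/def2-SVP, the saddle point's and those of the minima on both sides, the barrier in electronic energy above the complex of the two partners in the gas phase comes to 3.7 kcal/mol at B3LYP-D3(BJ)/def2-SVP, 3.7 kcal/mol at B3LYP/6-31G(d), 1.8 kcal/mol at B3LYP-D3(BJ)/6-31G(d), 4.6 kcal/mol at B3LYP-D3(BJ)/def2-TZVP and 2.7 kcal/mol at PBE0-D3(BJ)/def2-SVP. The blind forecast of 10.0 kcal/mol for the barrier in electronic energy above the complex of the two partners at PBE0-D3(BJ)/def2-SVP//B3LYP-D3(BJ)/def2-SVP in the gas phase was 7.3 kcal/mol too high.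

And how does the step end? Beyond the saddle point comes the product, with a reaction energy in electronic energy between the minima at the two ends of the path at PBE0-D3(BJ)/def2-SVP//B3LYP-D3(BJ)/def2-SVP in the gas phase that comes to -76.9 kcal/mol.

Go back to the saddle point and take a ruler to it. The optimised structure has C1-C8 measuring 2.17 Å at the transition state. The forecast of 2.20 Å for C1-C8 was 0.03 Å too long, which counts as a hit. The other forming bond shows C1-C9 measuring 2.71 Å. The forecast of 2.50 Å for C1-C9 was 0.21 Å too short. For scale, look at the ring once it has closed, with C1-C8 measuring 1.47 Å at the product end of the path and C1-C9 measuring 1.46 Å.

What does it cost each partner to reach that geometry? Partner A pays an electronic distortion energy of partner A of 0.1 kcal/mol at B3LYP-D3(BJ)/def2-SVP in the gas phase, and partner B pays an electronic distortion energy of partner B of 3.5 kcal/mol at B3LYP-D3(BJ)/def2-SVP in the gas phase. Against those two stands an electronic interaction energy of -6.5 kcal/mol between the two distorted partners at the transition state at B3LYP-D3(BJ)/def2-SVP in the gas phase.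

How far have the bonds come at this point? You need a measure for that: bond orders are Wiberg bond orders in the IAO basis and charges are IAO charges, at B3LYP-D3(BJ)/def2-SVP. The two forming bonds stand at a bond order of 0.26 for C1-C8 at the transition state and a bond order of 0.20 for C1-C9. The bond between the alkyne carbons shows a bond order of 2.54 for C8-C9. On the carbene side, the calculation has a bond order of 1.23 for Cl5-C1 and a bond order of 1.26 for C1-Cl4. Has charge moved between the partners? Partner A has taken up 0.05 e of charge at the transition state, and partner B has given up 0.05 e of charge at the transition state. Now put the bond orders on a scale from start to finish. C1-C8 has covered 26% of the way to its product bond order at the transition state, and C1-C9 has covered 19% of the way to its product bond order. The two forming bonds have made 22% of their change in bond order on average. The blind forecast that the transition state would be early holds: the saddle point is early. With the geometries unchanged, a better level, ωB97M-V/def2-TZVP, gives this step a barrier of 7.5 kcal/mol and a reaction energy of -62.7 kcal/mol.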